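`C[C:8]1=[C-:4]C[C:7](C)=[NH+:9]1`

Five atoms carry the change: N9, C8, C4, the methylene carbon next to C4, and C7. At the saddle point the reacting atoms form a ring of five atoms. The starting structure is `C[C:8]1=[C-:4]C[C:7](C)=[NH+:9]1`. In it N9 bears a hydrogen and a formal positive charge, C4 bears a formal negative charge, and C8 and C7 each hold a methyl group. The product is `[H]/[N:9]=[C:7](\C)C[C:4]#[C:8]C`, an open chain. What must happen between the two drawings? N9-C8 breaks, and with that the chain opens. C4-C8, drawn double at the start, rises to a triple bond. N9 keeps its hydrogen and its double bond to C7, and both formal charges are gone from the drawing.

So much can be read from the structures. What they leave open is the height of the barrier, and a sceptic has a further question: by how much does that height move when the level of theory is changed? Before any energy is quoted, the convention has to be fixed: the level is B3LYP-D3(BJ)/def2-SVP in the gas phase and the energies are given in electronic energy, unless something else is named; a barrier is counted from the minimum at the reactant end of the path. The saddle point and the minima on both sides were optimised at that level, and the other levels are single points on those structures.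

What does the dispersion term contribute here? The calculation gives a direct answer: at B3LYP-D3(BJ)/def2-SVP, in electronic energy, the D3(BJ) dispersion term moves the barrier, counted from the minimum at the reactant end of the path, by 0.1 kcal/mol, which counts as about the same.

What does the change to the other level do? According to the calculation, going from B3LYP-D3(BJ)/def2-SVP to ωB97M-V/def2-TZVP//B3LYP-D3(BJ)/def2-SVP, in electronic energy in the gas phase, moves the barrier, counted from the minimum at the reactant end of the path, by 0.4 kcal/mol, which counts as about the same.

With the shifts known, how high are the barriers themselves? The calculation finds that, keeping the structures of the saddle point and of the minima on both sides as B3LYP-D3(BJ)/def2-SVP gave them, the barrier in electronic energy above the minimum at the reactant end of the path in the gas phase is 4.9 kcal/mol at B3LYP-D3(BJ)/def2-SVP, 4.8 kcal/mol at B3LYP/def2-SVP and 4.4 kcal/mol at ωB97M-V/def2-TZVP.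

One question remains: where does the open chain lie relative to the starting structure? At the geometry's own level the calculation gives a -26.3 kcal/mol reaction energy in electronic energy between the minima at the two ends of the path at B3LYP-D3(BJ)/def2-SVP in the gas phase. With the dispersion term left out it gives a -27.7 kcal/mol reaction energy in electronic energy between the minima at the two ends of the path at B3LYP/def2-SVP//B3LYP-D3(BJ)/def2-SVP in the gas phase. The third level gives a -27.3 kcal/mol reaction energy in electronic energy between the minima at the two ends of the path at ωB97M-V/def2-TZVP//B3LYP-D3(BJ)/def2-SVP in the gas phase.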